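`CCC(=O)[C:7]1=[CH:5][CH:4]=[CH:8][CH2:9][S:6]1>>CCC(=O)[C:7](/[CH:5]=[CH:4]\[CH:8]=[CH2:9])=[S:6]`

`COC(=O)[C:7]1=[CH:5][CH:4]=[CH:8][CH2:9][S:6]1>>COC(=O)[C:7](/[CH:5]=[CH:4]\[CH:8]=[CH2:9])=[S:6]`

The two reactions drawn here belong to one class: read from left to right, each is a six-electron ring opening of a 2H-thiopyran, in which the bond from sulfur to the saturated ring carbon breaks, to an open-chain thiocarbonyl compound with a cis middle double bond.

The propanoyl member and the methoxycarbonyl member share one reacting frame: a six-membered ring of one sulfur and five carbons, running S6, C7, C5, C4, C8, C9 and back to S6. The ring has double bonds between C7 and C5 and between C4 and C8, and C9 is its methylene carbon, bound to sulfur. In both reactions S6-C9 breaks and no new bond forms between atoms that were apart. S6-C7 rises to a double bond. C4-C5 rises to a double bond. C9-C8 rises to a double bond. C5-C7 drops to a single bond. C8-C4 drops to a single bond.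

The one group that is changed sits on C7, an atom next to S6, which loses its bond to C9. In the propanoyl member, C7 bears a carbonyl carbon carrying an ethyl chain; in the methoxycarbonyl member, it bears a carbonyl carbon carrying a methoxy group. Each product is an open chain with sulfur at C7, the group still in place there, and a methylene end at C9.

No lower barrier is named where the two lie within 1.0 kcal/mol; all barriers here come from one level, B3LYP-D3(BJ)/def2-SVP, in the gas phase; both kinds of energy are computed on one set of geometries, optimised at B3LYP-D3(BJ)/def2-SVP, with the harmonic frequencies from there; for either member a barrier is the height above the reactant at its lowest located minimum; to get the zero-point-corrected energy, the harmonic vibrations' zero-point energy is added to the electronic energy.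

In electronic energy one finds a barrier of 26.2 kcal/mol for the propanoyl member and of 28.5 kcal/mol for the methoxycarbonyl member; between the two lies a gap of 2.3 kcal/mol, the propanoyl member being the lower.

For the propanoyl member the barrier in the zero-point-corrected energy is 25.1 kcal/mol, for the methoxycarbonyl member it is 27.1 kcal/mol; the propanoyl member's is the lower by 2.0 kcal/mol.

The propanoyl member's barrier moves by -1.1 kcal/mol from electronic energy to the zero-point-corrected energy, the methoxycarbonyl member's by -1.4 kcal/mol; with its sign, as the methoxycarbonyl member's barrier less the propanoyl member's, the gap reads +2.3 kcal/mol and then +2.0 kcal/mol: a move of 0.3 kcal/mol.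

Over 263 counted pairs, made of 242 reactions of this class, the same change of the kind of energy moves a barrier by 1.3 kcal/mol in the median and a pair's gap by 0.1 kcal/mol, sizes without sign; eight of ten gaps move by 0.2 kcal/mol or less; the order that is called in electronic energy, in 160 pairs, stands in the zero-point-corrected energy in 158, is turned round in none and is too close to call in 2; this pair is among those counted.

If a further pair of this class is in question, the gap in the zero-point-corrected energy is estimated as the gap in electronic energy, plus or minus 0.2 kcal/mol in eight cases of ten; a single barrier is another matter: its median move, 1.3 kcal/mol, is at least twice the gap's, 0.1 kcal/mol; none of these numbers says how accurate the harmonic treatment is.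

Here the gap moves by 0.3 kcal/mol, which is beyond the allowance of 0.2 kcal/mol; the propanoyl member has the lower barrier in electronic energy and in the zero-point-corrected energy alike: the order holds.

How often such an estimate holds was counted on some computed cases of the class; for further cases it may hold less often.

Outside that comparison, on the same geometries, the more reliable ωB97M-V/def2-TZVP gives electronic barriers of 33.2 kcal/mol for the propanoyl member and 35.8 kcal/mol for the methoxycarbonyl member.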